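The two reactions are the 3-furyl member, `c1cc(/[CH:5]=[CH:7]\[CH2:2][O:3][CH:6]=[CH2:8])co1>>c1cc([C@H:5]([CH2:8][CH:6]=[O:3])[CH:7]=[CH2:2])co1`, and the cyanomethyl member, `N#CC/[CH:5]=[CH:7]\[CH2:2][O:3][CH:6]=[CH2:8]>>N#CC[C@@H:5]([CH2:8][CH:6]=[O:3])[CH:7]=[CH2:2]`. The two reactions shown share their class: either one, taken from left to right as drawn, is a Claisen-type [3,3]-sigmatropic rearrangement of an allyl vinyl or allyl aryl ether, sulfide or amine.

The single change between the two structures is the group on C5: a 3-furyl ring in the 3-furyl member, a cyanomethyl group in the cyanomethyl member. On the left-hand side of each reaction stands an allyl vinyl ether: O3 is bonded to the vinyl carbon C6, which carries the methylene end C8 through a double bond, and to the methylene carbon C2, which is joined to C7; C7 and C5 share a double bond. On the right-hand side of each reaction stands an aldehyde with its carbonyl carbon C6 and carbonyl oxygen O3, linked through C8 to C5; C5 also carries a vinyl group made of C7 and C2. The right-hand side has a new single bond, C8-C5, and O3-C2 is gone. C6-O3 rises to a double bond and C2-C7 rises to a double bond; C8-C6 drops to a single bond and C7-C5 drops to a single bond. The changed group sits directly on C5 on both sides, and C5 is an atom whose bonds change. The 3-furyl member bonds C5 to a carbon of its ring; the cyanomethyl member bonds C5 to a methylene carbon, and the cyano group stands on that methylene carbon.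

Lower means more negative or less positive, and a lower member is named only where the two differ by more than 1.0 kcal/mol; the same structures, those optimised in the gas phase, are used in both media; for both members the reaction energy is taken between the reactant and the product, each at its lowest located minimum, right-hand side less left-hand side; the four reaction energies are electronic energies, computed at B3LYP-D3(BJ)/def2-SVP. Taken in the gas phase, the reaction energy is -11.9 kcal/mol in the 3-furyl member's case and -19.4 kcal/mol in the cyanomethyl member's; the difference comes to 7.5 kcal/mol, and the lower value belongs to the cyanomethyl member. In a conductor-like polarizable continuum model of acetonitrile the reaction energy of the 3-furyl member is -13.4 kcal/mol and that of the cyanomethyl member -19.9 kcal/mol: the cyanomethyl member is lower in reaction energy by 6.5 kcal/mol. On paper, the cyanomethyl member's reaction forwards and the 3-furyl member's backwards add up to an exchange, whose energy is the cyanomethyl member's reaction energy less the 3-furyl member's. As the medium changes, the 3-furyl member's reaction energy shifts by -1.5 kcal/mol, the cyanomethyl member's by -0.5 kcal/mol: the difference goes from -7.5 kcal/mol to -6.5 kcal/mol, a change of 1.0 kcal/mol. For 1,477 pairs from 1,515 reactions of the class, one reaction energy shifts by 1.1 kcal/mol and a pair's difference by 0.5 kcal/mol (median sizes); in eight pairs out of ten the difference changes by 1.1 kcal/mol at most; ranking is possible in the gas phase for 1,083 pairs: in the conductor-like model of acetonitrile the ranking comes out the same in 952, opposite in none, too close to call in 131; that count includes this pair. On a further pair from this class, no correction is applied: the difference in the gas phase is taken over in the conductor-like model of acetonitrile, and eight times out of ten that misses by 1.1 kcal/mol or less; the ranking is kept in 952 of 1,083 ranked pairs; single reaction energies are shifted at least twice as much, 1.1 kcal/mol against 0.5 kcal/mol in the median; the 1.1 kcal/mol reflects how the differences scatter, not how accurate the continuum model is. This pair: a change of 1.0 kcal/mol in the difference, within the 1.1 kcal/mol that covers eight pairs in ten; and the cyanomethyl member keeps the lower reaction energy from the gas phase to the conductor-like model of acetonitrile.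

How often such an estimate holds was counted on some computed cases of the class; for further cases it may hold less often.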